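Look at the drawn structures before anything else. To fix the names, partner A is `C[CH-:6]/[NH+:1]=[N:2]/C(C)(O)O`, which bears N1, N2 and C6, and partner B is `[H][H]`, which bears Ha and Hb. In partner A, C6 carries a methyl group, one hydrogen and a formal negative charge. Its neighbour N1 carries a hydrogen and a formal positive charge, and N1 is drawn with a double bond to N2. On N2 sits a carbon that bears a methyl group and two hydroxyl groups. Partner B is nothing but two hydrogen atoms.

Which bonds have to change? C6-Hb forms and N2-Ha forms, while Ha-Hb breaks. Count the reacting atoms, C6, N1, N2, Ha and Hb, and you get a ring of five atoms at the transition state.

What would you guess from the drawing alone? The forecaster reasoned that the carbon with the negative charge is a strong base and would start the attack on partner B by pulling Hb over as a proton, a premise that is probably mistaken, since in an azomethine imine such as partner A the more basic, nucleophilic end is the terminal nitrogen, N2. From that premise it reasoned that Ha would then be caught by N2 at the end of the cationic unit. The forecaster therefore expected the bond to carbon to be the tighter and the more advanced of the two new bonds at the saddle point. The forecaster thought that a charged starting material collapsing to a neutral saturated product should make the climb a middling one.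

Now to the geometry. The calculation gives lengths of 1.69 Å for C6-Hb and 1.50 Å for N2-Ha and 0.97 Å for Ha-Hb at the transition state. On the carbon end, the forecast of 1.40 Å for C6-Hb came out 0.29 Å too short. On the nitrogen end, the forecast of 1.55 Å for N2-Ha came out 0.05 Å too long, which counts as a hit.

How far has each bond come? You need a yardstick here: bond orders are Wiberg bond orders in the IAO basis and charges are IAO charges, at B3LYP-D3(BJ)/def2-SVP. By that yardstick the bond order of C6-Hb at the transition state, 0.34, and that of N2-Ha, 0.39, are about the same. On the two new bonds, the blind forecast that C6-Hb would be further along than N2-Ha at the transition state stays open: the calculation does not settle it. For the breaking bond and its nitrogen partner the calculation does speak: along the path Ha-Hb and N2-Ha change together.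

How high is the climb? The convention comes before the number: the level is M06-2X/def2-TZVP//B3LYP-D3(BJ)/def2-SVP in the gas phase and the energies are given in electronic energy, unless something else is named; a barrier is counted from the separated molecules. The calculation gives a barrier of 23.0 kcal/mol in electronic energy above the separated molecules at M06-2X/def2-TZVP//B3LYP-D3(BJ)/def2-SVP in the gas phase. On the height, the blind forecast of 21.0 kcal/mol for the barrier in electronic energy above the separated molecules at M06-2X/def2-TZVP//B3LYP-D3(BJ)/def2-SVP in the gas phase came out 2.0 kcal/mol too low, which counts as a hit.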